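Question: for the step `C=[C:9]([O:6]C)/[CH:1]=[C:3](\N)O>>C=[C:9]=[CH:1][C:3](N)(O)[O:6]C`, how high is the barrier, how long are the two changing carbon-oxygen bonds at the saddle point, and where along the way from reactant to product does the transition state lie?

On seeing the structures, the forecaster thought of a shift of the methoxy group across a three-carbon unit. In `C=[C:9](/[CH:1]=[C:3](\N)O)[O:6]C` the methoxy oxygen O6 is bonded to C9, and C9 is joined through C1 to C3, the carbon that bears the amino group and the hydroxyl group. In `C=[C:9]=[CH:1][C:3](N)(O)[O:6]C` the same oxygen is bonded to C3. C9-O6 breaks and C3-O6 forms, while C3-C1 drops to a single bond and C9-C1 rises to a double bond. The reacting atoms C9, C1, C3 and O6 close a ring of four atoms at the transition state.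

The forecaster reasoned that so small a ring would make the shift costly. It reasoned that the amino and hydroxyl groups should stabilise positive charge on the carbon chain once the methoxy oxygen pulled its electron pair away. The forecaster pictured the saddle point as a methoxide-like oxygen bridging a stabilised three-carbon cation. Such ion-pair character was expected to bring the cost down, but the forecaster judged that the absence of solvent would keep it from coming down further. The forecaster thought that the product would give up the conjugation of the reactant and take on cumulated double bonds, so it expected an energy cost for the step. The saddle point should then lie toward the product side. The new bond to C3 was expected to be somewhat advanced, and the old bond to C9 was expected to be stretched somewhat further. The forecaster assumed that both distances would be long because the oxygen would bridge the chain.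

Now the calculation, beginning with the geometry. The optimised saddle point has C3-O6 measuring 1.96 Å at the transition state; against this value, the forecast of 2.00 Å for C3-O6 came out 0.04 Å too long, which counts as a hit. The same structure shows C9-O6 measuring 1.86 Å. The forecast of 2.12 Å for C9-O6 came out 0.26 Å too long.

The next question is how far the two bonds have changed. A word on terms: by bond order is meant the Wiberg bond order in the IAO basis, by charge the IAO charge, at B3LYP-D3(BJ)/def2-SVP. On that scale C3-O6 has covered 40% of the way to its product bond order at the transition state, and C9-O6 has covered 58% of the way to its product bond order. For the pair, the two forming and breaking bonds have made 49% of their change in bond order on average. As to the place of the saddle point, the blind forecast that the transition state would be late does not hold: this is a central transition state.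

The height remains. The convention is this: what follows is electronic energy at ωB97M-V/def2-TZVP on geometries from B3LYP-D3(BJ)/def2-SVP in the gas phase wherever nothing else is named, with each barrier counted from the minimum at the reactant end of the path. The climb comes out as a barrier of 63.6 kcal/mol in electronic energy above the minimum at the reactant end of the path at ωB97M-V/def2-TZVP//B3LYP-D3(BJ)/def2-SVP in the gas phase. Set beside that number, the blind forecast of 38.0 kcal/mol for the barrier in electronic energy above the minimum at the reactant end of the path at ωB97M-V/def2-TZVP//B3LYP-D3(BJ)/def2-SVP in the gas phase came out 25.6 kcal/mol too low.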